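What barrier and what reaction energy does each level of theory give for `CC(=O)[O:5][C@:2]1(C)[N:8]=[N:3]1>>CC(=O)[O:5][C:2]C.[N:8]#[N:3]` on the same optimised structures?

Two bonds break, C2-N8 and C2-N3, and no new bond is drawn between atoms that start apart. N8-N3 rises to a triple bond in the same step, and the two nitrogen atoms leave as dinitrogen. The reactant carries a ring of three atoms. Its carbon, C2, also bears a methyl group and the oxygen O5 of an acetoxy group, and on the product side C2 keeps those two neighbours and no others. The step drawn here, read from left to right, is a loss of dinitrogen from a diazirine to a carbene.

The saddle point and the minima on both sides were optimised at B3LYP-D3(BJ)/def2-SVP, and every other level here is a single point on those structures. How high is the barrier at the level of the optimisation, and what is the reaction energy there? What does each single point give, and how far does its barrier lie from that first figure?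

Unless something else is named, an energy here is an electronic energy at B3LYP-D3(BJ)/def2-SVP in the gas phase, and a barrier is counted from the reactant at its lowest located minimum. For the loss of dinitrogen, the level of the optimisation gives a barrier in electronic energy above the reactant at its lowest located minimum at B3LYP-D3(BJ)/def2-SVP in the gas phase that comes to 34.5 kcal/mol. From reactant to products, it gives a reaction energy in electronic energy between the separate, relaxed molecules of the two sides at B3LYP-D3(BJ)/def2-SVP in the gas phase that comes to 14.3 kcal/mol.

Take the five other levels one functional at a time, and within each functional one basis set after another. Start with the functional and the basis set of the optimisation, with the dispersion term left out. Here the calculation arrives at a barrier in electronic energy above the reactant at its lowest located minimum at B3LYP/def2-SVP//B3LYP-D3(BJ)/def2-SVP in the gas phase that comes to 35.1 kcal/mol. For the two sides of the step, the same single point has a reaction energy in electronic energy between the separate, relaxed molecules of the two sides at B3LYP/def2-SVP//B3LYP-D3(BJ)/def2-SVP in the gas phase that comes to 11.7 kcal/mol. Going from B3LYP-D3(BJ)/def2-SVP to B3LYP/def2-SVP//B3LYP-D3(BJ)/def2-SVP, in electronic energy in the gas phase, moves the barrier, counted from the reactant at its lowest located minimum, by 0.6 kcal/mol, which counts as about the same.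

Now the basis set changes, and the dispersion term stays out. This single point yields a barrier in electronic energy above the reactant at its lowest located minimum at B3LYP/6-31G(d)//B3LYP-D3(BJ)/def2-SVP in the gas phase that comes to 33.0 kcal/mol. Beside it stands a reaction energy in electronic energy between the separate, relaxed molecules of the two sides at B3LYP/6-31G(d)//B3LYP-D3(BJ)/def2-SVP in the gas phase that comes to 11.8 kcal/mol. Going from B3LYP-D3(BJ)/def2-SVP to B3LYP/6-31G(d)//B3LYP-D3(BJ)/def2-SVP, in electronic energy in the gas phase, lowers the barrier, counted from the reactant at its lowest located minimum, by 1.5 kcal/mol.

The next functional comes with two basis sets. Its first single point yields a barrier in electronic energy above the reactant at its lowest located minimum at M06-2X/6-311+G(d,p)//B3LYP-D3(BJ)/def2-SVP in the gas phase that comes to 39.1 kcal/mol. Beside it stands a reaction energy in electronic energy between the separate, relaxed molecules of the two sides at M06-2X/6-311+G(d,p)//B3LYP-D3(BJ)/def2-SVP in the gas phase that comes to 12.0 kcal/mol. Going from B3LYP-D3(BJ)/def2-SVP to M06-2X/6-311+G(d,p)//B3LYP-D3(BJ)/def2-SVP, in electronic energy in the gas phase, raises the barrier, counted from the reactant at its lowest located minimum, by 4.6 kcal/mol.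

What does its second basis set give? The answer is a barrier in electronic energy above the reactant at its lowest located minimum at M06-2X/def2-TZVP//B3LYP-D3(BJ)/def2-SVP in the gas phase that comes to 38.1 kcal/mol. For the reaction, this single point has a reaction energy in electronic energy between the separate, relaxed molecules of the two sides at M06-2X/def2-TZVP//B3LYP-D3(BJ)/def2-SVP in the gas phase that comes to 11.2 kcal/mol. Going from B3LYP-D3(BJ)/def2-SVP to M06-2X/def2-TZVP//B3LYP-D3(BJ)/def2-SVP, in electronic energy in the gas phase, raises the barrier, counted from the reactant at its lowest located minimum, by 3.6 kcal/mol.

One functional remains, with one basis set. On the same structures it yields a barrier in electronic energy above the reactant at its lowest located minimum at ωB97X-D/def2-TZVP//B3LYP-D3(BJ)/def2-SVP in the gas phase that comes to 37.6 kcal/mol. For the reaction, it has a reaction energy in electronic energy between the separate, relaxed molecules of the two sides at ωB97X-D/def2-TZVP//B3LYP-D3(BJ)/def2-SVP in the gas phase that comes to 10.9 kcal/mol. Going from B3LYP-D3(BJ)/def2-SVP to ωB97X-D/def2-TZVP//B3LYP-D3(BJ)/def2-SVP, in electronic energy in the gas phase, raises the barrier, counted from the reactant at its lowest located minimum, by 3.1 kcal/mol.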